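Exam question: for the step `C1CC21CN([C@H](CN([C:9](=[O:7])[O:5][C:2](C)(C)[CH3:3])c1cccc(n1)C)C2)C(c1c(sc(C)n1)-c1ccccc1)=O>>c1(c(sc(C)n1)-c1ccccc1)C(=O)N1[C@@H](CC2(C1)CC2)CN([C:9]([OH:7])=[O:5])c1nc(ccc1)C.C[C:2](C)=[CH2:3]`, which bonds change, what does the transition state look like, and how high does the barrier lie?

The bond O7-H3 forms, while O5-C2 and C3-H3 break. The drawn structures also differ at C9-O7, which becomes a single bond, at C9-O5, which turns into a double bond, and at C2-C3, which rises to a double bond. In the reactant H3 is bonded to C3, and in the product it is bonded to O7.

As drawn, the step is a loss of isobutene from a tert-butyl carbamate.

Next, the groups on the reacting atoms. C3 is one of the methyl carbons of the tert-butyl group, and H3 is one of its hydrogens. C2 carries two further methyl groups, besides C3 and O5. O5 links C2 to the carbonyl carbon C9, and O7 is the carbonyl oxygen. C9 also bears a nitrogen, and this nitrogen carries a pyridine ring and a methylene group. In the products, C2 and C3 belong to the alkene, and C9 belongs to a carbamic acid group.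

This raises several questions about the transition state. How long is O5-C2 there? Is H3 nearer to C3 or to O7? Which of the two carbon-oxygen bonds at C9 has the greater bond order?

The saddle point shows lengths of 1.43 Å for O7-H3 and 2.26 Å for O5-C2 and 1.24 Å for C3-H3 at the transition state. For reference, the computation gives an O5-C2 distance of 1.47 Å at the reactant end and C3-H3 measuring 1.09 Å in the path's first minimum. The forming bond appears as O7-H3 measuring 0.98 Å in the path's last minimum.

In this answer, Wiberg bond orders are those of GFN2-xTB. The bonds that break and form show an O5-C2 bond order of 0.16 in the transition structure, a C3-H3 bond order of 0.56 and an O7-H3 bond order of 0.26. The bonds at C9 show a C9-O7 bond order of 1.35 and a C9-O5 bond order of 1.47, and the computed structure has a C2-C3 bond order of 1.36.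

How large is the barrier, and where does the step end?

Gas-phase free energy (298 K, 1 atm, low modes after Grimme) is meant, counted from the starting minimum.

The source of the energies and geometries is the neural network potential OrbMol v2. The potential was fitted to ωB97M-V with def2-TZVPD. A small network trained on like steps at the potential's target DFT level corrected each electronic energy.

This step carries a 34.5 kcal/mol barrier. The path began from one starting conformer.

Across the step, the computation yields a 10.2 kcal/mol reaction energy, between the two end minima, with the products together as one complex. Thermal terms stem from the potential without the correction.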